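In `Fc1cc(F)cc(/[N:4]=[CH:2]/[CH:7]=[CH:5]\[CH3:9])c1>>Fc1cc(F)cc([NH:4]/[CH:2]=[CH:7]\[CH:5]=[CH2:9])c1`, H9-N4 forms and H9-C9 breaks. As drawn, from left to right, this step is a [1,5] sigmatropic shift of hydrogen from a methyl group, cis to the imine carbon and facing the lone pair of nitrogen, to the nitrogen of a 1-azadiene, giving a dienamine. C9 is the methyl carbon of the reactant, and N4 carries the difluorophenyl ring. In the same step, C2-N4 drops to a single bond and C5-C7 drops to a single bond, while C7-C2 rises to a double bond and C9-C5 rises to a double bond.

The saddle point and the minima on both sides were optimised at B3LYP-D3(BJ)/def2-SVP in the gas phase; every other level discussed here is a single point on those geometries. How high does the saddle point stand above the reactant at the level of the optimisation? What energy separates the two ends of the step? And how far do these two numbers differ from one level to the next?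

As a convention, what follows is electronic energy at B3LYP-D3(BJ)/def2-SVP in the gas phase, with each barrier counted from the reactant at its lowest located minimum, wherever nothing else is named. The calculation arrives at a barrier of 26.1 kcal/mol above the reactant at its lowest located minimum, in electronic energy at B3LYP-D3(BJ)/def2-SVP in the gas phase. The step as a whole comes with a reaction energy that comes to -0.2 kcal/mol between the reactant and the product, each at its lowest located minimum, in electronic energy at B3LYP-D3(BJ)/def2-SVP in the gas phase.

Consider first B3LYP-D3(BJ)/def2-TZVP, which differs from the level of the optimisation in its basis set alone. Here the calculation returns a barrier of 28.8 kcal/mol above the reactant at its lowest located minimum, in electronic energy at B3LYP-D3(BJ)/def2-TZVP//B3LYP-D3(BJ)/def2-SVP in the gas phase. Going from B3LYP-D3(BJ)/def2-SVP to B3LYP-D3(BJ)/def2-TZVP//B3LYP-D3(BJ)/def2-SVP, in electronic energy in the gas phase, raises the barrier, counted from the reactant at its lowest located minimum, by 2.7 kcal/mol. The step as a whole now carries a reaction energy that comes to 1.2 kcal/mol between the reactant and the product, each at its lowest located minimum, in electronic energy at B3LYP-D3(BJ)/def2-TZVP//B3LYP-D3(BJ)/def2-SVP in the gas phase.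

The name of the functional stays in B3LYP/6-31G(d), which has another basis set and no dispersion term. The path of H9 from C9 to N4 then has a barrier of 31.8 kcal/mol above the reactant at its lowest located minimum, in electronic energy at B3LYP/6-31G(d)//B3LYP-D3(BJ)/def2-SVP in the gas phase. Going from B3LYP-D3(BJ)/def2-SVP to B3LYP/6-31G(d)//B3LYP-D3(BJ)/def2-SVP, in electronic energy in the gas phase, raises the barrier, counted from the reactant at its lowest located minimum, by 5.7 kcal/mol. Its companion figure is a reaction energy that comes to 5.6 kcal/mol between the reactant and the product, each at its lowest located minimum, in electronic energy at B3LYP/6-31G(d)//B3LYP-D3(BJ)/def2-SVP in the gas phase.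

That basis set returns under another functional in M06-2X/6-31G(d). For this pairing the path of H9 has a barrier of 31.5 kcal/mol above the reactant at its lowest located minimum, in electronic energy at M06-2X/6-31G(d)//B3LYP-D3(BJ)/def2-SVP in the gas phase. Going from B3LYP-D3(BJ)/def2-SVP to M06-2X/6-31G(d)//B3LYP-D3(BJ)/def2-SVP, in electronic energy in the gas phase, raises the barrier, counted from the reactant at its lowest located minimum, by 5.4 kcal/mol. The two ends of the step are then linked by a reaction energy that comes to 4.6 kcal/mol between the reactant and the product, each at its lowest located minimum, in electronic energy at M06-2X/6-31G(d)//B3LYP-D3(BJ)/def2-SVP in the gas phase.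

A further functional comes next, with the basis set of the first single point above. The entry for the saddle point is a barrier of 26.5 kcal/mol above the reactant at its lowest located minimum, in electronic energy at PBE0-D3(BJ)/def2-TZVP//B3LYP-D3(BJ)/def2-SVP in the gas phase. Going from B3LYP-D3(BJ)/def2-SVP to PBE0-D3(BJ)/def2-TZVP//B3LYP-D3(BJ)/def2-SVP, in electronic energy in the gas phase, moves the barrier, counted from the reactant at its lowest located minimum, by 0.4 kcal/mol: the two values count as about the same. Beside it stands a reaction energy that comes to 0.7 kcal/mol between the reactant and the product, each at its lowest located minimum, in electronic energy at PBE0-D3(BJ)/def2-TZVP//B3LYP-D3(BJ)/def2-SVP in the gas phase.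

The remaining level, ωB97X-D/6-311+G(d,p), has a functional and a basis set of its own. Its entry for the two ends of the step is a reaction energy that comes to 1.8 kcal/mol between the reactant and the product, each at its lowest located minimum, in electronic energy at ωB97X-D/6-311+G(d,p)//B3LYP-D3(BJ)/def2-SVP in the gas phase. For the saddle point it has a barrier of 29.9 kcal/mol above the reactant at its lowest located minimum, in electronic energy at ωB97X-D/6-311+G(d,p)//B3LYP-D3(BJ)/def2-SVP in the gas phase. Going from B3LYP-D3(BJ)/def2-SVP to ωB97X-D/6-311+G(d,p)//B3LYP-D3(BJ)/def2-SVP, in electronic energy in the gas phase, raises the barrier, counted from the reactant at its lowest located minimum, by 3.8 kcal/mol.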